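In `O=C1CC[N+:1](=[CH2:7])[N-:4]1.C[CH:3]=[CH2:6]>>C[C@@H:3]1[N:4]2C(=O)CC[N:1]2[CH2:7][CH2:6]1` I have to make C7-C6 and N4-C3. C7-N1 drops to a single bond. C6-C3 drops to a single bond too. I hold on to those four labels and look at the alkene partner.

That partner is the one thing I change. The methyl member uses `[CH2:6]=[CH:3]C`. The methoxycarbonyl member uses `[CH2:6]=[CH:3]C(=O)OC`. The varied group stands on C3, directly on an atom that gains a bond. C6, its neighbour, gains the other one. The dipole stays untouched.

I write down what is open. What does the swap on C3 do to the barrier? Which of the two new bonds answers the swap, the one at C3 or the one at its neighbour? Where does each step end?

I fix the convention now: unless the sentence names something else, read every energy as electronic energy at ωB97M-V/def2-TZVP on geometries from B3LYP-D3(BJ)/def2-SVP in the gas phase and every barrier as measured from the separated molecules. On to the barrier. From the methyl member to the methoxycarbonyl member the barrier in electronic energy above the separated molecules at ωB97M-V/def2-TZVP//B3LYP-D3(BJ)/def2-SVP in the gas phase goes down by 3.1 kcal/mol, from 8.3 kcal/mol to 5.2 kcal/mol.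

Now I look at each transition state. The methyl member has an exo one. The methoxycarbonyl member has one that is exo and s-cis.

I turn to the bonds, and bond orders are Wiberg bond orders in the IAO basis, at B3LYP-D3(BJ)/def2-SVP. The group sits on C3, so I ask about N4-C3 straight away. How far has that bond come, and how far have the two new bonds come on average? The two members are about the same in the mean share of their change in bond order that the two forming bonds have made and the share of its change in bond order that N4-C3 has made, all at the transition state.

I move one atom along, to the neighbour of C3. How far has C7-C6 come? The share of its change in bond order that C7-C6 has made at the transition state of the methoxycarbonyl member, 46%, is larger than that at the transition state of the methyl member, 39%.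

I stay with the methoxycarbonyl member and set its two new bonds against each other: at the transition state of the methoxycarbonyl member, C7-C6 is further along than N4-C3.

How evenly do the two bonds change in each member? The synchronicity at the transition state of the methoxycarbonyl member, 0.69, is smaller than that at the transition state of the methyl member, 0.80.

Where on the path does the saddle point stand? The transition state is early in both members.

I go on to the product ring. Where does each step end? The reaction energy in electronic energy between the separate, relaxed molecules of the two sides at ωB97M-V/def2-TZVP//B3LYP-D3(BJ)/def2-SVP in the gas phase for the methoxycarbonyl member, -43.9 kcal/mol, is higher than that for the methyl member, -46.7 kcal/mol.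

I finish with the level used for the geometries, and I compare the barriers there: the barrier in electronic energy above the separated molecules at B3LYP-D3(BJ)/def2-SVP in the gas phase for the methyl member, 3.5 kcal/mol, is higher than that for the methoxycarbonyl member, -0.3 kcal/mol.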